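`CC(=O)c1ccc(/[N:7]=[CH:9]/[CH:2]=[C:3](/C)[CH3:4])cc1>>CC(=O)c1ccc([NH:7]/[CH:9]=[CH:2]\[C:3](C)=[CH2:4])cc1`

`COc1ccc(/[N:7]=[CH:9]/[CH:2]=[C:3](/C)[CH3:4])cc1>>COc1ccc([NH:7]/[CH:9]=[CH:2]\[C:3](C)=[CH2:4])cc1`

Read from left to right, both reactions drawn here are of one class: each is a [1,5] sigmatropic shift of hydrogen from a methyl group, cis to the imine carbon and facing the lone pair of nitrogen, to the nitrogen of a 1-azadiene, giving a dienamine.

Same in the 4-acetylphenyl member and the 4-methoxyphenyl member: the whole chain from N7 out. N7 is double-bonded to C9, C9 carries one hydrogen and is single-bonded to C2, and C2 is double-bonded to C3. C3 bears two methyl groups. One of them contains C4, with H4 among its three hydrogens; the other stays untouched.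

Bond changes, the same for both: H4-C4 breaks and H4-N7 forms. Along the chain, C4-C3 rises to a double bond, C3-C2 drops to a single bond, C2-C9 rises to a double bond, and C9-N7 drops to a single bond.

What differs is one group, the aryl group on N7. N7 gains a bond, so the ring stands directly on a reacting atom. In the 4-acetylphenyl member, the ring carbon opposite the one bonded to N7 carries an acetyl group; in the 4-methoxyphenyl member, that ring carbon carries a methoxy group. This substituent sits on the far side of the ring, and none of its own bonds forms or breaks.

Each product is a dienamine. N7 carries the former H4, C9 and the aryl group, C4 is a methylene end on C3, and C3 keeps its remaining methyl group. Across the C2-C9 double bond, N7 and C3 are drawn cis.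

The kind of energy and the medium stay the same throughout: electronic energy, in the gas phase; no structure is optimised anew for either level: the geometries are those of B3LYP-D3(BJ)/def2-SVP; which barrier is the lower is said only for gaps over 1.0 kcal/mol; for either member a barrier is the height above the reactant at its lowest located minimum.

At B3LYP-D3(BJ)/def2-SVP the calculation gives 24.7 kcal/mol for the 4-acetylphenyl member and 25.8 kcal/mol for the 4-methoxyphenyl member: the 4-acetylphenyl member has the lower barrier, by 1.1 kcal/mol.

The 4-acetylphenyl member's barrier stands at 28.8 kcal/mol and the 4-methoxyphenyl member's at 28.9 kcal/mol at ωB97M-V/def2-TZVP: the two lie 0.1 kcal/mol apart, too close to call.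

Set against B3LYP-D3(BJ)/def2-SVP, ωB97M-V/def2-TZVP moves the 4-acetylphenyl member's barrier by +4.1 kcal/mol and the 4-methoxyphenyl member's by +3.1 kcal/mol; with its sign, as the 4-methoxyphenyl member's barrier less the 4-acetylphenyl member's, the gap reads +1.1 kcal/mol and then +0.1 kcal/mol: a move of 1.0 kcal/mol.

Over 59 counted pairs, made of 47 reactions of this class, 3.9 kcal/mol is the median size of a barrier's move and 0.3 kcal/mol that of a gap's; eight of ten gaps move by 0.8 kcal/mol or less; of the 44 pairs whose gap is called at B3LYP-D3(BJ)/def2-SVP, the order at ωB97M-V/def2-TZVP is the same in 39, the reverse in none and too close to call in 5; the count takes in this pair too.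

For a further pair of this class, what the gap is at B3LYP-D3(BJ)/def2-SVP serves as the estimate at ωB97M-V/def2-TZVP, and eight of ten stay within 0.8 kcal/mol of that; a single barrier is another matter: its median move, 3.9 kcal/mol, is at least twice the gap's, 0.3 kcal/mol; the 0.8 kcal/mol comes from the spread of the gaps' moves and says nothing of the error of either level.

With 1.0 kcal/mol, the move of this pair's gap lies beyond the allowance of 0.8 kcal/mol; the order of the two is called at B3LYP-D3(BJ)/def2-SVP and too close to call at ωB97M-V/def2-TZVP.

How often such an estimate holds was counted on some computed cases of the class; for further cases it may hold less often.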